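Which bonds change in the step `C#[C:5][NH:8][C:1](=O)[OH:2]>>O=[C:1]=[NH:8].C#[C:5][OH:2]`, how far does its barrier depend on the method of calculation, and what allowance does a next step of its class need?

O2-C5 has to form, N8-C5 and C1-O2 have to break, and N8-C1 rises to a double bond. Steps of two public data sets, computed anew, with the same pattern of forming, breaking and order-changing bonds between the same elements make up its class.

The reactant is a carbamic acid that carries an ethynyl group on its nitrogen. It is a single neutral molecule with no ring, and no atom in it bears a formal charge. C1 is the carbon of the acid group. It bears three atoms: an unlabelled oxygen by a double bond, and the hydroxyl oxygen O2 and the nitrogen N8 by single bonds. O2 carries one hydrogen. N8 carries one hydrogen and links C1 to C5. C5 is the inner carbon of the alkyne: it has a single bond to N8 and a triple bond to the terminal carbon, which carries one hydrogen.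

The four reacting atoms lie in the reactant as an open chain, running from O2 through C1 and N8 to C5. O2 and C5 stand at the two ends of that chain, and the new bond O2-C5 joins those ends. At the saddle point the reacting atoms form a ring of four atoms.

One molecule gives two. The first product is isocyanic acid, `[NH:8]=[C:1]=O`: C1 now bears two double bonds, one to N8 and one to the unlabelled oxygen, and N8 carries its hydrogen and no carbon but C1. The second product is ethynol, `C#[C:5][OH:2]`: C5 now bears O2 in place of N8, and O2 carries its hydrogen. Neither product bears a formal charge.

On geometries from B3LYP-D3(BJ)/def2-SVP throughout: electronic energies in the gas phase, with barriers from the minimum at the reactant end of the path. The barrier of this step: 84.5 kcal/mol at M06-2X/def2-TZVP; 81.2 kcal/mol at ωB97M-V/def2-TZVP; the move, -3.3 kcal/mol. Over 143 steps of the class, computed alike, that change has a median of -3.2 kcal/mol; its middle eight tenths run from -3.8 kcal/mol to -2.0 kcal/mol: this step lies inside that span. Add the class's median to a barrier at M06-2X/def2-TZVP: in eight of ten or more of these steps the sum lay within 1.2 kcal/mol of the barrier at ωB97M-V/def2-TZVP; on a next step of the class allow for as much. For this step too the sum came within the allowance: 81.3 kcal/mol, 0.1 kcal/mol from its barrier at ωB97M-V/def2-TZVP; with nothing added the two barriers lie 3.3 kcal/mol apart; this step is itself among the 143 steps counted.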